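Note to self on the ring closure of `NN/C=C\C(N)=O` to `NC(=O)[C@@H]1[CH-][N@@H+]1N`, labelled `NC(=O)/[CH:6]=[CH:9]\[NH:8]N>>NC(=O)[C@@H:6]1[CH-:9][N@@H+:8]1N`.

On seeing the structures, the forecaster thought of a nitrogen swinging over onto the distant carbon of its own double bond. The forecaster pictured the hydrazino nitrogen as the pushing end of the alkene, and it reasoned that the amide carbonyl would pull from the other end. The forecaster reasoned that the electrons of the double bond would be pushed onto the middle carbon. That carbon should then carry a bare negative charge inside the ring, and the nitrogen should carry the positive one. The forecaster argued that separated charges with no surroundings to steady them would be costly. It thought the amide would give the negative carbon no help. It also expected the conjugation of the starting alkene to be destroyed by the closure. From all this the forecaster inferred a climb to a product of high energy, and it expected a saddle point that would look like that product. The forecaster reasoned that the new bond should be largely made at the top, and that the ring should be almost closed there. The forecaster concluded that the barrier would have to pay for charge separation and for lost conjugation almost entirely.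

What the drawings alone say: N8 is already bonded to C9, and C9 is doubly bonded to C6, which bears the amide group. N8-C6 forms, so a three-membered ring closes. The product is drawn with a formal plus on N8 and a formal minus on C9.

Now the geometry of the top. The optimised saddle point has N8-C6 at 1.77 Å at the transition state, and the same contact ends as N8-C6 at 1.50 Å at the product end of the path. On that distance at the top: the blind forecast of 1.75 Å for N8-C6 at the transition state came out 0.02 Å too short, which counts as a hit.

A convention for the next numbers: bond orders are Wiberg bond orders in the IAO basis and charges are IAO charges, at B3LYP-D3(BJ)/def2-SVP. The saddle point shows an N8-C6 bond order of 0.60 at the transition state, beside a C9-C6 bond order of 1.13 and an N8-C9 bond order of 1.10. Measured as progress, N8-C6 has made 62% of its change in bond order. For the charges, the calculation starts from N8 with a charge of -0.20 e at the reactant end of the path and C6 with a charge of -0.34 e. At the top it finds N8 with a charge of 0.01 e at the transition state and C6 with a charge of -0.16 e. Along the path itself, the path has a single stage. Where the top lies along it: the blind forecast that the transition state would be late holds: the saddle point is late.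

Energies come next, and their convention needs stating once: what follows is electronic energy at ωB97M-V/def2-TZVP on geometries from B3LYP-D3(BJ)/def2-SVP in the gas phase wherever nothing else is named, with each barrier counted from the minimum at the reactant end of the path. The product end gives a reaction energy in electronic energy between the minima at the two ends of the path at ωB97M-V/def2-TZVP//B3LYP-D3(BJ)/def2-SVP in the gas phase that comes to 72.8 kcal/mol. Two other functionals were checked: one yields a barrier in electronic energy above the minimum at the reactant end of the path at B3LYP-D3(BJ)/def2-SVP in the gas phase that comes to 84.7 kcal/mol. The second yields a barrier in electronic energy above the minimum at the reactant end of the path at M06-2X/def2-TZVP//B3LYP-D3(BJ)/def2-SVP in the gas phase that comes to 84.5 kcal/mol. The reference value is a barrier in electronic energy above the minimum at the reactant end of the path at ωB97M-V/def2-TZVP//B3LYP-D3(BJ)/def2-SVP in the gas phase that comes to 85.0 kcal/mol. The blind forecast of 55.0 kcal/mol for the barrier in electronic energy above the minimum at the reactant end of the path at ωB97M-V/def2-TZVP//B3LYP-D3(BJ)/def2-SVP in the gas phase came out 30.0 kcal/mol too low.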